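Begin at the reactant end of the path, before any bond has started to change. There is one molecule here, `O=[c:5]1[o:9][c:4](-c2ccc(-c3ccncc3)cc2)[n:1][s:7]1`. Its core is a five-membered ring, and read round in order its atoms are C5, O9, C4, N1 and S7, with S7 bonded back to C5.

What sits on these ring atoms? C5 is a carbonyl carbon: it carries an oxygen outside the ring by a double bond, and inside the ring it is bonded to O9 and S7. C4 stands between O9 and N1 and carries the one substituent on the ring, a benzene ring. That benzene ring bears a pyridine ring at its para position, attached through the carbon para to the pyridine nitrogen. O9, N1 and S7 carry no group of their own, and none of the five ring atoms carries hydrogen.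

What does the drawn reaction make of this molecule? It runs `O=[c:5]1[o:9][c:4](-c2ccc(-c3ccncc3)cc2)[n:1][s:7]1>>O=[C:5]=[O:9].c1cc(-c2ccc([C:4]#[N+:1][S-:7])cc2)ccn1`. As drawn, from left to right, this step is a loss of carbon dioxide from a 1,3,4-oxathiazol-2-one to a nitrile sulfide.

Which bonds change? Two bonds break, C4-O9 and S7-C5. They lie on opposite sides of the ring, and each one has a different neighbourhood: C4-O9 joins the aryl-bearing carbon to the ring oxygen, while S7-C5 joins the sulfur to the carbonyl carbon. No bond forms between atoms that were apart. The five ring atoms part into two sets, C5 and O9 on one side, C4, N1 and S7 on the other.

What becomes of each set? C5 keeps its carbonyl oxygen, and C5-O9 rises to a double bond, which gives `O=C=O`. In the other fragment, `[S-:7][N+:1]#[C:4]c1ccc(-c2ccncc2)cc1`, C4-N1 is drawn as a triple bond. The nitrogen stays bonded to the sulfur, and the drawing puts a formal positive charge on N1 and a formal negative charge on S7. The aryl group stays on C4 from one end of the path to the other, with its pyridine ring untouched.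

How far along the way from this ring to these two fragments does the saddle point lie?

A bond's progress is the share made of its change in Wiberg bond order from end to end of the path; the energies, electronic, in the gas phase, at B3LYP-D3(BJ)/def2-SVP, count from the minimum at the reactant end of the path. The barrier comes to 34.0 kcal/mol, the reaction energy to +8.5 kcal/mol. The saddle point in numbers: C4-O9 2.04 Å (bond order 0.27) and S7-C5 2.21 Å (bond order 0.52).

The 44 steps of its class, computed alike, have a median of 62% for how far the two breaking bonds have come at the saddle point, and eight of ten lie between 61% and 63%; here it is 62% on the mean: this step lies at that median. These steps split at their median reaction energy, +8.6 kcal/mol: the less uphill half has its saddle points at a median of 62%, the other half at 62%: within a point of each other: in this class the two halves do not part; this step is of the less uphill half. Its class beside two others computed alike, in the order of their median reaction energies; each gives that median and the median of how far the bonds have come at the saddle points: 65 steps of the kind a loss of carbon dioxide from a dioxazolone to an isocyanate (the Lossen type): -46.0 kcal/mol, 45%; 32 steps of the kind a cycloreversion of a primary ozonide to a carbonyl oxide and a carbonyl compound: -10.1 kcal/mol, 54%; this step's own class, 44 steps: +8.6 kcal/mol, 62%. Over the steps of this step's class the bond in C4-O9's place is the further along at the saddle point in 100 of every 100, the one in S7-C5's place in 0; in 0 the two are level or no call can be made; in this step C4-O9 is the further along. Within one point of the median of this step's class: there lie eight of ten or more of its steps, and so much a next step of the class has to allow for. With the geometries unchanged, a better level, ωB97M-V/def2-TZVP, gives this step a barrier of 41.9 kcal/mol and a reaction energy of +17.7 kcal/mol. At ωB97M-V/def2-TZVP the median reaction energy for this step's class would be about +18 kcal/mol in place of +8.6 kcal/mol.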